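Here is the step, `CC(C)C(=O)[N:8]=[S@:9](C)[CH2:3][C:1](C)=[CH2:5]>>CC(C)C(=O)[N:8]([CH2:5][C:1](C)=[CH2:3])[S:9]C`: which bonds change, and what does its barrier come to in two kinds of calculation?

The bonds to be made and broken are C5-N8, which forms, and C3-S9, which breaks. The step drawn here, read from left to right, is a [2,3] rearrangement of an allyl sulfilimine to an N-allyl sulfenamide. Start from the reactant. S9 is a stereocentre as drawn and carries three groups: a methyl group, the methylene carbon C3, and N8, to which it is drawn with a double bond. N8 bears one further group, the isobutyryl group, attached through its carbonyl carbon. C3 is joined to C1, which bears a methyl group of its own and is double-bonded to the terminal methylene carbon C5. Along the chain the reacting atoms run N8, S9, C3, C1, C5, and the new bond joins the two ends of that chain. In the product, C1-C3 rises to a double bond and C5-C1 drops to a single bond, with C3 as the terminal methylene carbon. N8 now bears three groups: the isobutyryl group, C5 and S9, the last through a single bond. S9 has two neighbours, N8 and its methyl group.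

Barriers from the reactant at its lowest located minimum, in electronic energy, in the gas phase, on geometries optimised at B3LYP-D3(BJ)/def2-SVP. The barrier of this step: 15.1 kcal/mol at B3LYP/def2-SVP; 12.7 kcal/mol at B3LYP-D3(BJ)/def2-SVP; the move, -2.4 kcal/mol. Computed alike, 70 steps of its class show a median move of -2.0 kcal/mol; eight of ten moves range from -3.3 kcal/mol to -0.8 kcal/mol: this step lies inside that span. Take what B3LYP/def2-SVP gives for the barrier of a next step computed alike, add the class's median, and the result estimates the B3LYP-D3(BJ)/def2-SVP barrier within an allowance of 1.3 kcal/mol: eight of ten or more of the counted steps lay inside. With no median added, this step's two barriers, 15.1 kcal/mol and 12.7 kcal/mol, are 2.4 kcal/mol apart; the sum with the median is 13.1 kcal/mol, 0.4 kcal/mol the distance left: within the allowance. This step belongs to the 70 steps counted. With the geometries unchanged, a better level, ωB97M-V/def2-TZVP, gives this step a barrier of 24.4 kcal/mol.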